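Bonds to break and make, read off the drawing `N#C[C:2]1(C#N)[CH2:3][N:9]1c1ccc(-c2ccccc2Cl)cc1>>N#C[C-:2](C#N)[N+:9](c1ccc(-c2ccccc2Cl)cc1)=[CH2:3]`: C2-C3 breaks, and N9-C3 rises to a double bond. Nothing new forms between atoms that were apart. As drawn, from left to right, this step is a ring opening of an aziridine to an azomethine ylide.

In the starting material the three-membered ring holds C2, C3 and N9. C2 carries both cyano groups, C3 is a plain methylene, and N9 carries the aryl group: a benzene ring with a second ring in the para position, and on that second ring a chlorine next to the link. On the right of the arrow the ring is gone. C2 has a formal negative charge and keeps its two cyano groups, N9 has a formal positive charge, and C3 is the methylene end of the carbon-nitrogen double bond. Atoms C2 and N9 stay joined, and the aryl group stays as drawn.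

Anyone planning to use this opening wants a few figures. How high is the climb to break C2-C3? How far does that figure differ from level to level? And where do the two sides stand against each other?

The saddle point and the minima on both sides were optimised at B3LYP-D3(BJ)/def2-SVP, and every other level here is a single point on those structures. The level is B3LYP-D3(BJ)/def2-SVP in the gas phase and the energies are given in electronic energy, unless something else is named; a barrier is counted from the reactant at its lowest located minimum.

Opening the ring costs a 24.4 kcal/mol barrier in electronic energy above the reactant at its lowest located minimum at B3LYP-D3(BJ)/def2-SVP in the gas phase. Next comes a 24.0 kcal/mol barrier in electronic energy above the reactant at its lowest located minimum at B3LYP/def2-SVP//B3LYP-D3(BJ)/def2-SVP in the gas phase. The third figure for this saddle point is a 26.0 kcal/mol barrier in electronic energy above the reactant at its lowest located minimum at B3LYP-D3(BJ)/6-31G(d)//B3LYP-D3(BJ)/def2-SVP in the gas phase.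

Now the ring and the open form against each other. The calculation puts them at a -1.2 kcal/mol reaction energy in electronic energy between the separate, relaxed molecules of the two sides at B3LYP-D3(BJ)/def2-SVP in the gas phase. A single point on the same minima gives a -0.3 kcal/mol reaction energy in electronic energy between the separate, relaxed molecules of the two sides at B3LYP/def2-SVP//B3LYP-D3(BJ)/def2-SVP in the gas phase. The remaining level has a 0.3 kcal/mol reaction energy in electronic energy between the separate, relaxed molecules of the two sides at B3LYP-D3(BJ)/6-31G(d)//B3LYP-D3(BJ)/def2-SVP in the gas phase.

Back to the saddle point, with each single point set against the level of the geometry. Taking them in the order used for the barriers, going from B3LYP-D3(BJ)/def2-SVP to B3LYP/def2-SVP//B3LYP-D3(BJ)/def2-SVP, in electronic energy in the gas phase, moves the barrier, counted from the reactant at its lowest located minimum, by 0.4 kcal/mol, which counts as about the same. Staying with this one saddle point, going from B3LYP-D3(BJ)/def2-SVP to B3LYP-D3(BJ)/6-31G(d)//B3LYP-D3(BJ)/def2-SVP, in electronic energy in the gas phase, raises the barrier, counted from the reactant at its lowest located minimum, by 1.6 kcal/mol.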